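Student: Here is `CC(=O)[N-:7]/[N+:4](C)=[N:2]/C.C/[CH:9]=[CH:8]\C>>CC(=O)[N:7]1[N:4](C)[N:2](C)[C@@H:9](C)[C@H:8]1C`. How far along its path does the saddle point of this step lie, and does the step go with its class?

Tutor: Two new bonds have to be made, N2-C9 and N7-C8. Two bonds lose order: N2-N4 drops to a single bond, and C9-C8 drops to a single bond. Nothing has to break outright, and no atom leaves either molecule. The step drawn here, read from left to right, is a 1,3-dipolar cycloaddition of an azimine to an alkene.

Now take the molecules one at a time. The azimine is `C/N=[N+](\C)[N-]C(C)=O`, a chain of three nitrogens. Read it with its labels: `CC(=O)[N-:7]/[N+:4](C)=[N:2]/C`. N7 stands at one end of the chain, N4 in the middle and N2 at the other end. N7 bears the negative formal charge and carries an acetyl group, bonded through its carbonyl carbon. N4 bears the positive formal charge and a methyl group. N2 is joined to N4 by the double bond and carries a methyl group of its own.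

The alkene is `C/[CH:9]=[CH:8]\C`, drawn cis. Its carbons C9 and C8 are joined by the double bond, and each carries one methyl group and one hydrogen.

Now follow the atoms. N2 at one end of the chain bonds to C9, and N7 at the other end bonds to C8, so the chain and the alkene close a ring. The product is `CC(=O)N1[C@H](C)[C@H](C)N(C)N1C`. This product is a saturated ring of five atoms, three nitrogens and two carbons. With labels it reads `CC(=O)[N:7]1[N:4](C)[N:2](C)[C@@H:9](C)[C@H:8]1C`. In it N7 keeps the acetyl group and is bonded to N4 and C8. N4 keeps its methyl group and lies between N7 and N2. N2 keeps its methyl group and is bonded to C9. C9 and C8 keep their methyl groups and stay bonded to each other. The formal charges of the chain are gone in the ring as drawn.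

A path was followed from the saddle point down to both ends, with the two molecules on one side and the ring on the other. The saddle point between them has the endo shape.

At B3LYP-D3(BJ)/def2-SVP in the gas phase: electronic energies, counted from the complex of the two partners; a bond's progress is the share made of its change in Wiberg bond order between the path's two ends. 15.3 kcal/mol up to the saddle point, -27.9 kcal/mol from end to end of the path. The saddle point has N2-C9 at 2.12 Å (bond order 0.40) and N7-C8 at 2.16 Å (bond order 0.35). The 212 steps of its class, computed alike, have a median of 38% for how far the two forming bonds have come at the saddle point, and eight of ten lie between 34% and 42%; here it is 39% on the mean: this step lies inside that span. Of these steps the half with a reaction energy of -29.1 kcal/mol or under has its saddle points at a median of 37%, the other half at 39%: in this class the bonds have come less far at the saddle points of the more downhill steps; this step is of the less downhill half. Its class beside two others computed alike, in the order of their median reaction energies; each gives that median and the median of how far the bonds have come at the saddle points: a reduction of a carbonyl group by a borane (hydride from boron to carbon), 144 steps: -41.0 kcal/mol, 31%; this step's class, 212 steps: -29.1 kcal/mol, 38%; a Nazarov cyclisation, 139 steps: -5.5 kcal/mol, 41%. Within 4 points of the median of this step's class: there lie eight of ten or more of its steps, and so much a next step of the class has to allow for; less far the more downhill that next step is.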